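Which bond has to be made and which has to be broken, and between which named atoms, in `CC(C)OC[CH:4]=[O+:8][BH-:5](C)C>>CC(C)OC[CH2:4][O:8][B:5](C)C`? The step drawn here, read from left to right, is a hydride shift from boron to carbon in the Lewis adduct of a borane and a carbonyl compound. H5-C4 forms and B5-H5 breaks, and you can read both straight off the labels. What is the reactant, then? It is one molecule with two formal charges of opposite sign: B5 is negative and O8 is positive. B5 has four bonds, to two methyl groups, to H5 and to O8. O8 is doubly bonded to C4, and C4 carries one hydrogen of its own and a methylene group. That methylene group is joined to the oxygen of an isopropyl ether. And what does the product look like? It has no formal charges. B5 has three bonds, to two methyl groups and to O8. C4-O8 drops to a single bond. C4 carries the former H5 and its original hydrogen, and with its neighbouring methylene group it makes a two-carbon chain between O8 and the ether oxygen. Every structure stays as optimised in the gas phase; a solvent model changes the energy alone; a barrier is counted from the reactant at its lowest located minimum; barriers are told in electronic energy, at B3LYP-D3(BJ)/def2-SVP. This step has a barrier of 14.1 kcal/mol in a conductor-like polarizable continuum model of acetonitrile and one of 15.0 kcal/mol in the SMD (solvation model based on density) continuum model of acetonitrile: a change of +0.9 kcal/mol. Looking at all 257 counted steps of this class, the median shift of the barrier is +0.6 kcal/mol; eight of ten lie between +0.3 kcal/mol and +0.8 kcal/mol; this step belongs to those counted and lies above that span. Should a further step of the class come up, the class's rule gives that step's barrier in the SMD model of acetonitrile as the one in the conductor-like model of acetonitrile plus 0.6 kcal/mol, the margin being 0.3 kcal/mol, the span's greatest distance from the median; that margin is on the change of model alone. Carried out on this step, the rule gives 14.1 kcal/mol plus 0.6 kcal/mol, that is 14.7 kcal/mol, beside 15.0 kcal/mol computed in the SMD model of acetonitrile, and that leaves 0.3 kcal/mol, inside the margin; had nothing been added, 0.9 kcal/mol would lie between the two; the margin goes by the span's longer side, so a step past the end that lies nearer the median may still be inside it.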